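Which groups sit at the reacting atoms of `CS[C:1](=[S:3])[O:2][C@@H:8](C(F)(F)F)[CH3:4]>>CS[C:1]([SH:3])=[O:2].FC(F)(F)[CH:8]=[CH2:4]`? C1 is a thiocarbonyl carbon with three neighbours: the doubly bonded S3, the oxygen O2 and a methylsulfanyl group. O2 links C1 to C8. C8 bears a trifluoromethyl group, one hydrogen and C4, and as drawn it is a stereocentre. C4 is a methyl carbon, and H4 is one of its three hydrogens.

The step drawn here, read from left to right, is a Chugaev elimination.

Where does the hydrogen end up? H4 passes from carbon to sulfur: the H4-C4 bond breaks and the H4-S3 bond forms. As drawn, S3 is joined to C4 only through the chain of C1, O2 and C8.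

What separates the two product molecules? The C8-O2 bond breaks, and it is the one link between the thiocarbonyl part and the fluorinated part of the reactant.

What becomes of the atoms at each side of that break? On one side, O2-C1 rises to a double bond and C1-S3 drops to a single bond, which gives `CS[C:1](=[O:2])[SH:3]`, with a carbonyl oxygen on C1 and a thiol sulfur bearing H4. On the other side, C4-C8 rises to a double bond, which gives the alkene `[CH2:4]=[CH:8]C(F)(F)F`, and C8 is a stereocentre no longer.

Which groups keep all their bonds? The methylsulfanyl group on C1 and the trifluoromethyl group on C8 stay as drawn.

What do the reacting atoms form at the saddle point? They form a ring of six atoms: H4, S3, C1, O2, C8 and C4.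

Gas phase, electronic energies, barriers from the reactant at its lowest located minimum; the geometries come from B3LYP-D3(BJ)/def2-SVP. This step's barrier reads 42.8 kcal/mol at B3LYP/def2-SVP and 42.5 kcal/mol at B3LYP-D3(BJ)/def2-SVP, a move by -0.3 kcal/mol. The class's own record, 105 steps computed alike: a median move of -0.4 kcal/mol, eight of ten from -1.7 kcal/mol to +0.7 kcal/mol: this step lies inside that span. A small median move, -0.4 kcal/mol: what counts on a next step of this class computed alike is the allowance, 1.3 kcal/mol around the barrier at B3LYP/def2-SVP with the median added: it held in eight of ten or more of these steps. For this step the sum is 42.4 kcal/mol and the barrier at B3LYP-D3(BJ)/def2-SVP 42.5 kcal/mol: 0.1 kcal/mol apart, within the allowance; with nothing added the two barriers lie 0.3 kcal/mol apart; this step is one of the 105 steps counted.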